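I start with what the forecaster had in front of it. It saw the structures, the bonds that change, the level and the medium. It saw no number of the calculation. So I write the step out as it saw it: `C/[N+:8]([CH2-:2])=[CH:7]/[C:3](C)=O.C1CC1[C:5]#[CH:4]>>C[N:8]1[CH2:2][CH:4]=[C:5](C2CC2)[C@@H:7]1[C:3](C)=O`.

The step drawn here, read from left to right, is a 1,3-dipolar cycloaddition of an azomethine ylide to an alkyne.

Partner A is `[CH2-:2]/[N+:8](C)=[CH:7]\[C:3](C)=O`, which bears C2, C3, C7 and N8, and partner B is `[CH:4]#[C:5]C1CC1`, which bears C4 and C5.

I read the drawing before anything else. N8 bears a methyl group and the positive charge. C2 is a methylene end and bears the negative charge as drawn. C7 bears the acetyl group through C3. C5 bears the cyclopropyl ring and C4 is the terminal alkyne carbon. Two new bonds form, C7-C5 and C2-C4. The product holds a five-membered ring. That much is certain from the drawing alone.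

Now the forecaster's line of thought. The forecaster reasoned that the acetyl group on C7 would delocalize the negative charge of the ylide and lower its reactivity somewhat. It thought the cyclopropyl group on C5 would not activate the triple bond much. It reasoned that neither partner would be strongly polarized toward the other. It expected a barrier that would not be very low.

Then the two distances. The forecaster reasoned that C2 would be the more carbanion-like end of the ylide. It expected C4 to be the open end of the alkyne and C2-C4 to be the shorter forming bond at the transition state. It assumed that the acetyl group on C7 and the cyclopropyl ring on C5 would delay C7-C5 and leave it longer. It judged that both distances would stay beyond a full single bond with the ring only partly closed. It expected an early transition state from that.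

Now I turn to the calculation. One convention comes before any energy: unless the sentence names something else, read every energy as electronic energy at ωB97M-V/def2-TZVP on geometries from B3LYP-D3(BJ)/def2-SVP in the gas phase and every barrier as measured from the separated molecules. For the whole step the calculation finds a -71.6 kcal/mol reaction energy between the separate, relaxed molecules of the two sides, in electronic energy at ωB97M-V/def2-TZVP//B3LYP-D3(BJ)/def2-SVP in the gas phase.

Next, the height of the saddle point. Keeping the structures of the saddle point and of the minima on both sides as B3LYP-D3(BJ)/def2-SVP gave them, the barrier in electronic energy above the separated molecules in the gas phase is 2.9 kcal/mol at B3LYP-D3(BJ)/def2-SVP, 4.5 kcal/mol at PBE0-D3(BJ)/def2-TZVP, 7.9 kcal/mol at ωB97X-D/def2-TZVP and 6.6 kcal/mol at ωB97M-V/def2-TZVP. The blind forecast of 13.0 kcal/mol for the barrier in electronic energy above the separated molecules at ωB97M-V/def2-TZVP//B3LYP-D3(BJ)/def2-SVP in the gas phase came out 6.4 kcal/mol too high.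

I take the geometry one bond at a time. The optimised structure has a C2-C4 distance of 2.23 Å at the transition state, set against a C2-C4 distance of 1.50 Å at the product end of the path. The blind forecast of 2.22 Å for C2-C4 at the transition state came out 0.01 Å too short, which counts as a hit.

Now the other new bond. The same structure has a C7-C5 distance of 2.62 Å, set against a C7-C5 distance of 1.53 Å at the product end of the path. The blind forecast of 2.48 Å for C7-C5 at the transition state came out 0.14 Å too short, which counts as a hit.

How far have the bonds come? For that question, by bond order is meant the Wiberg bond order in the IAO basis, by charge the IAO charge, at B3LYP-D3(BJ)/def2-SVP. The saddle point has C7-C5 with a bond order of 0.17 at the transition state and C2-C4 with a bond order of 0.31. Around them I find C5-C4 with a bond order of 2.55, C7-C3 with a bond order of 1.18 and C2-N8 with a bond order of 1.38.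

I put those in terms of progress. C7-C5 stands at 18% of its change in bond order, and C2-C4 stands at 30% of its change in bond order. On average the two forming bonds stand at 24% of their change in bond order, with a synchronicity of 0.74 at the transition state. Along the reaction coordinate, the path has a single stage. The blind forecast that the transition state would be early holds: this is an early transition state.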